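You asked me this: how high is the climb from left to right in `COC(=O)[C:2]1=[CH:3][CH:6]=[CH:7][C:9](C)(C)[S:5]1>>COC(=O)[C:2](/[CH:3]=[CH:6]\[CH:7]=[C:9](C)C)=[S:5]`, and what does its transition state look like?

Let us start where a forecaster started, with these two structures and the bonds that change, but with no number from any calculation. What could be seen? On the left stands a ring of six atoms: S5, C2, C3, C6, C7 and C9. C2 bears the ester group and is joined to S5. C9 bears two methyl groups and is also joined to S5. The drawing has double bonds at C3-C2 and C7-C6. On the right the ring is gone: S5-C9 breaks, S5 stays on C2 in a carbon-sulfur double bond, the carbon double bonds stand at C6-C3 and C9-C7, and C9 keeps its two methyl groups at the end of the chain. What could not be seen was what any of this costs, how long S5-C9 is at the top of the climb, or which side the top looks like.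

The step drawn here, read from left to right, is a six-electron ring opening of a 2H-thiopyran, in which the bond from sulfur to the saturated ring carbon breaks, to an open-chain thiocarbonyl compound with a cis middle double bond.

The forecaster reasoned that the two methyl groups on C9 would lower the cost of stretching S5-C9. It expected them to stabilize the new alkene end of the chain. The forecaster thought the ester on C2 would conjugate with the growing thiocarbonyl. Against this, the forecaster argued that a thiocarbonyl pi bond would be weak. It inferred that the open chain should not be strongly favoured and might even lie above the closed ring in free energy. The forecaster judged the sulfur-carbon single bond to be a robust one. From this balance the forecaster inferred a figure for the barrier. The forecaster reasoned that S5-C9 should need considerable stretching to reach the top because the bond would start long and the product side would be uphill or nearly so. The forecaster inferred a length for that bond at the transition state from this. It pictured a transition state closer to the opened chain than to the closed ring, and so expected it to be late.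

Now to what the calculation says. Unless something else is named, an energy here is a free energy (harmonic, 1 M) at ωB97M-V/def2-TZVP on geometries from B3LYP-D3(BJ)/def2-SVP in the gas phase and a barrier is counted from the minimum at the reactant end of the path. Start with the height of the climb. Keeping the structures of the saddle point and of the minima on both sides as B3LYP-D3(BJ)/def2-SVP gave them, the barrier in free energy (harmonic, 1 M) above the minimum at the reactant end of the path in the gas phase is 24.4 kcal/mol at B3LYP-D3(BJ)/def2-SVP, 29.9 kcal/mol at M06-2X/6-311+G(d,p), 30.7 kcal/mol at M06-2X/def2-TZVP, 30.3 kcal/mol at ωB97X-D/def2-SVP and 32.3 kcal/mol at ωB97M-V/def2-TZVP. The blind forecast of 28.0 kcal/mol for the barrier in free energy (harmonic, 1 M) above the minimum at the reactant end of the path at ωB97M-V/def2-TZVP//B3LYP-D3(BJ)/def2-SVP in the gas phase lies 4.3 kcal/mol under the calculated value. For the whole step the calculation has a 24.8 kcal/mol reaction energy at ωB97M-V/def2-TZVP//B3LYP-D3(BJ)/def2-SVP in the gas phase, in free energy (harmonic, 1 M), between the minima at the two ends of the path.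

Next comes the bond that breaks. The optimised structures have S5-C9 measuring 1.86 Å at the reactant end of the path and S5-C9 measuring 2.68 Å at the transition state. The forecast of 2.40 Å for S5-C9 is 0.28 Å shorter than the calculated value.

That leaves the look of the saddle point. To follow how far each bond has moved, note that by bond order is meant the Wiberg bond order in the IAO basis, by charge the IAO charge, at B3LYP-D3(BJ)/def2-SVP. Across the breaking bond the structures carry a charge of 0.17 e on S5 at the reactant end of the path and a charge of -0.06 e on S5 at the transition state. The carbon end of that bond has a charge of -0.01 e on C9 at the reactant end of the path and a charge of 0.13 e on C9 at the transition state. On the sulfur side of the chain stand an S5-C2 bond order of 1.50 and a C3-C2 bond order of 1.34. Along the carbon chain stand a C6-C3 bond order of 1.45, a C7-C6 bond order of 1.35 and a C9-C7 bond order of 1.47. The breaking bond itself comes out with an S5-C9 bond order of 0.26, and S5-C9 has made 77% of its change in bond order. The blind forecast that the transition state would be late holds: this is a late transition state.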